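On seeing `Cc1cccc([C:9]#[N+:5][S-:4])c1.C[C:2]#[CH:3]>>Cc1cccc(-[c:9]2[n:5][s:4][cH:3][c:2]2C)c1`, the forecaster thought of a linear dipole with C9 at one end and S4 at the other, adding across the triple bond in one pass.

The step drawn here, read from left to right, is a 1,3-dipolar cycloaddition of a nitrile sulfide to an alkyne.

Partner A is `Cc1cccc([C:9]#[N+:5][S-:4])c1`, which bears S4, N5 and C9, and partner B is `[CH:3]#[C:2]C`, which bears C2 and C3.

Partner A has a carbon, a nitrogen and a sulfur in a row, with the aryl ring on C9, a formal positive charge on N5 and a formal negative charge on S4. Partner B has a methyl group on C2 and a hydrogen on C3. Two bonds form, C9-C2 and S4-C3. The product, `Cc1cccc(-c2nscc2C)c1`, holds a five-membered ring of three carbons, one nitrogen and one sulfur.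

The forecaster reasoned that the soft, polarizable sulfur end and the electrophilic carbon end would make this dipole reactive. It expected little push from propyne, with only a weakly donating methyl group on the triple bond. The aryl ring on C9 should steady the dipole slightly and should raise the barrier a little. The forecaster concluded that the reactive sulfur end should still keep the barrier down, counted from the complex of the two partners.

The forecaster argued that the carbon-carbon bond should be the further advanced one, joining two small atoms at the more electrophilic end of the dipole. The forecaster reasoned that sulfur would form a long bond to carbon even when complete, and that this contact should stay clearly longer at the transition state. It judged that both contacts would be stretched by roughly the same fraction beyond their product lengths, with the ring only partly formed. The forecaster concluded that the transition state should be central.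

Now to the calculation, starting with the saddle point that joins the two ends of the path. It has a single imaginary frequency of 407i cm-1, and the path has a single stage.

The optimised structure carries a C9-C2 distance of 2.32 Å at the transition state, and the path closes with a C9-C2 distance of 1.45 Å at the product end of the path.

The blind forecast of 2.20 Å for C9-C2 at the transition state came out 0.12 Å too short, which counts as a hit.

On the sulfur side, the saddle point has an S4-C3 distance of 2.65 Å, and the path closes with an S4-C3 distance of 1.72 Å at the product end of the path.

The blind forecast of 2.60 Å for S4-C3 at the transition state came out 0.05 Å too short, which counts as a hit.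

Lengths are only one way of judging a saddle point, and a chemist will also want the bond orders. Bond orders are Wiberg bond orders in the IAO basis and charges are IAO charges, at B3LYP-D3(BJ)/def2-SVP. The two new bonds show C9-C2 with a bond order of 0.23 at the transition state and S4-C3 with a bond order of 0.26. The two bonds of the old multiple linkages stand at C9-N5 with a bond order of 2.17 and C2-C3 with a bond order of 2.59.

How far along is that on the way to the product? C9-C2 stands at 19% of its change in bond order, and S4-C3 stands at 22% of its change in bond order. The two forming bonds have made 21% of their change in bond order on average.

The blind forecast that the transition state would be central does not hold: this is an early transition state.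

The motion across the saddle point can be split between the same two contacts: C9-C2 makes up 77% of the stretching of the two forming bonds in the imaginary mode, and S4-C3 makes up 23% of the stretching of the two forming bonds in the imaginary mode.

For the charges, the path opens with -0.10 e on S4 at the reactant end of the path and reaches 0.04 e on S4 at the transition state. The hydrogen-bearing alkyne carbon has -0.24 e on C3 at the reactant end of the path and then -0.22 e on C3 at the transition state.

Now the energies. The level is PBE0-D3(BJ)/def2-TZVP//B3LYP-D3(BJ)/def2-SVP in the gas phase and the energies are given in free energy (low modes after Grimme, 1 M), unless something else is named; a barrier is counted from the complex of the two partners.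

The frontier orbitals come next. Partner A has the HOMO of partner A at -5.7 eV at B3LYP-D3(BJ)/def2-SVP and the LUMO of partner A at -1.9 eV at B3LYP-D3(BJ)/def2-SVP. Partner B has the HOMO of partner B at -7.3 eV at B3LYP-D3(BJ)/def2-SVP and the LUMO of partner B at 1.3 eV at B3LYP-D3(BJ)/def2-SVP. Of the two possible pairings, the gap from the HOMO of partner B to the LUMO of partner A at B3LYP-D3(BJ)/def2-SVP, 5.4 eV, is smaller than the gap from the HOMO of partner A to the LUMO of partner B at B3LYP-D3(BJ)/def2-SVP, 7.0 eV.

What does it cost to bend the two molecules into shape? The electronic distortion energy of partner A at B3LYP-D3(BJ)/def2-SVP in the gas phase, 15.5 kcal/mol, is larger than that of partner B, 9.4 kcal/mol. Against that cost stands an electronic interaction energy of -14.8 kcal/mol between the two distorted partners at the transition state at B3LYP-D3(BJ)/def2-SVP in the gas phase.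

Beyond the saddle point, the step as a whole comes to a reaction energy in free energy (low modes after Grimme, 1 M) between the minima at the two ends of the path at PBE0-D3(BJ)/def2-TZVP//B3LYP-D3(BJ)/def2-SVP in the gas phase that comes to -73.7 kcal/mol.

That leaves the height of the barrier.

Keeping the structures of the saddle point and of the minima on both sides as B3LYP-D3(BJ)/def2-SVP gave them, the barrier in free energy (low modes after Grimme, 1 M) above the complex of the two partners in the gas phase is 19.0 kcal/mol at B3LYP-D3(BJ)/def2-SVP, 18.8 kcal/mol at B3LYP-D3(BJ)/6-31G(d), 22.7 kcal/mol at M06-2X/6-311+G(d,p), 21.3 kcal/mol at ωB97M-V/def2-TZVP and 18.4 kcal/mol at PBE0-D3(BJ)/def2-TZVP.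

The blind forecast of 20.0 kcal/mol for the barrier in free energy (low modes after Grimme, 1 M) above the complex of the two partners at PBE0-D3(BJ)/def2-TZVP//B3LYP-D3(BJ)/def2-SVP in the gas phase came out 1.6 kcal/mol too high, which counts as a hit.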